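Notes to self on the fragmentation of `C[CH:7]([OH:5])[CH2:4]C[CH:1]=[O:6]`. Start with what the drawing gives. C7 is a carbinol carbon: it carries a methyl group, the hydroxyl oxygen O5 with its hydrogen H5, and the methylene C4. From C4 one further methylene, unlabelled, runs to the aldehyde carbon C1, which is double-bonded to O6. The alcohol sits at one end of the chain and the aldehyde at the other, with two methylene groups between them.

The products are `OC1CC1` and `CC=O`, and the full labelled step is `C[CH:7]([OH:5])[CH2:4]C[CH:1]=[O:6]>>C1[CH:1]([OH:6])[CH2:4]1.C[CH:7]=[O:5]`. Reading the bonds across the arrow: C1-C4 forms, and with the unlabelled methylene already bridging C1 and C4 this closes the three-membered carbon ring of the product. O6-H5 forms, which puts the hydroxyl group on that ring. C4-C7 breaks, which cuts the chain, and O5-H5 breaks. C7-O5 rises to a double bond, giving the new aldehyde, while C1-O6 drops to a single bond. At the saddle point the reacting atoms C1, O6, H5, O5, C7 and C4 form a ring of six atoms.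

The saddle point and the minima on both sides were optimised at B3LYP-D3(BJ)/def2-SVP; every other level is a single point on those structures. Convention for the energies: barriers are counted from the minimum at the reactant end of the path; unless something else is named they are given in electronic energy, in the gas phase, at B3LYP-D3(BJ)/def2-SVP.

How high is the climb at the geometry's own level? The calculation gives a barrier of 61.4 kcal/mol in electronic energy above the minimum at the reactant end of the path at B3LYP-D3(BJ)/def2-SVP in the gas phase. And where does the path end? The calculation gives a 27.1 kcal/mol reaction energy in electronic energy between the minima at the two ends of the path at B3LYP-D3(BJ)/def2-SVP in the gas phase.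

What do the other levels make of the same step? Starting with the one closest in name, the calculation gives a barrier of 61.4 kcal/mol in electronic energy above the minimum at the reactant end of the path at B3LYP/def2-SVP//B3LYP-D3(BJ)/def2-SVP in the gas phase. Against the geometry's own level, in electronic energy in the gas phase, the change from B3LYP-D3(BJ)/def2-SVP to B3LYP/def2-SVP//B3LYP-D3(BJ)/def2-SVP moves the barrier, counted from the minimum at the reactant end of the path, by 0.0 kcal/mol, which counts as about the same. The end-to-end energy comes out as a 23.6 kcal/mol reaction energy in electronic energy between the minima at the two ends of the path at B3LYP/def2-SVP//B3LYP-D3(BJ)/def2-SVP in the gas phase.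

Next level in the list: the calculation gives a barrier of 61.2 kcal/mol in electronic energy above the minimum at the reactant end of the path at M06-2X/def2-TZVP//B3LYP-D3(BJ)/def2-SVP in the gas phase. As for the shift, in electronic energy in the gas phase, the change from B3LYP-D3(BJ)/def2-SVP to M06-2X/def2-TZVP//B3LYP-D3(BJ)/def2-SVP moves the barrier, counted from the minimum at the reactant end of the path, by 0.2 kcal/mol, which counts as about the same. Alongside it stands a 25.1 kcal/mol reaction energy in electronic energy between the minima at the two ends of the path at M06-2X/def2-TZVP//B3LYP-D3(BJ)/def2-SVP in the gas phase.

One level is left, and for it the calculation gives a barrier of 63.7 kcal/mol in electronic energy above the minimum at the reactant end of the path at ωB97M-V/def2-TZVP//B3LYP-D3(BJ)/def2-SVP in the gas phase. The end-to-end energy is a 26.5 kcal/mol reaction energy in electronic energy between the minima at the two ends of the path at ωB97M-V/def2-TZVP//B3LYP-D3(BJ)/def2-SVP in the gas phase. As for the shift, in electronic energy in the gas phase, the change from B3LYP-D3(BJ)/def2-SVP to ωB97M-V/def2-TZVP//B3LYP-D3(BJ)/def2-SVP raises the barrier, counted from the minimum at the reactant end of the path, by 2.4 kcal/mol.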